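I keep meeting several numbers for the barrier of `C1[C@@H](C2CC[N:6]1CC2)Cc1cc2c(cccc2)s1.[CH2:3]([Br:5])C=C>>C=C[CH2:3][N@+:6]12CC[C@H](CC1)[C@@H](Cc1cc3ccccc3s1)C2.[Br-:5]`: which one is "the barrier"?

Two bonds change: N6-C3 forms and C3-Br5 breaks. In the substrate, N6 is a bridgehead nitrogen bonded to three carbons. In the allyl bromide, C3 is the methylene carbon that carries Br5. In the product, N6 carries four carbons and a positive formal charge, and Br5 stands alone as bromide. The change drawn is a halide displacement at carbon by a tertiary amine.

All the numbers you have met belong to one saddle point. How high does it stand in bare electronic energy? Where does it stand in free energy? And from where is the count made?

Gas-phase electronic energy is meant, measured from the isolated molecules, except where stated. Behind both geometries and energies stands the neural network potential OrbMol v2. The saddle point of this step has a barrier that comes to 17.8 kcal/mol above the isolated molecules, in electronic energy. One starting conformer lies behind the barrier.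

Now for the kind of energy. The free energy here treats low modes after Grimme: each vibration's entropy lies between that of a harmonic oscillator and that of a free rotor, and the softer the vibration, the closer to the rotor, while zero-point energy and enthalpy stay harmonic. The same saddle point then has a barrier that comes to 32.5 kcal/mol above the separate molecules, in free energy (1 atm, 298 K, Grimme's treatment of low modes). The barrier from the separate molecules climbs by 14.7 kcal/mol when free energy replaces electronic energy.

Now for the zero of the count. Does it belong at the separated molecules, or at the two partners held together in one minimum? Back in electronic energy, the saddle point has a barrier that comes to 24.1 kcal/mol above the partners' complex, in electronic energy. The electronic barrier is 6.3 kcal/mol higher from the complex of the two partners than from the isolated molecules. In free energy, the calculation places it at a barrier that comes to 25.4 kcal/mol above the complex of both partners, in free energy. The potential was fitted to ωB97M-V/def2-TZVPD.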